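In `C[O:7][C:6]Cl.C[SiH:9](C)c1ccccc1F>>C[O:7][C@@H:6](Cl)[Si:9](C)(C)c1ccccc1F`, the bonds C6-Si9 and C6-H9 form and Si9-H9 breaks. As drawn, from left to right, this step is an insertion of a singlet carbene into the Si-H bond of a hydrosilane. Partner A is `C[O:7][C:6]Cl`, which bears C6 and O7, and partner B is `C[SiH:9](C)c1ccccc1F`, which bears H9 and Si9. In partner A, C6 carries two neighbours, O7 and a chlorine atom, and O7 bears a methyl group. In partner B, Si9 carries H9, two methyl groups and a benzene ring with fluorine on the carbon next to the point of attachment. Both new bonds end on C6, and H9 has to move from Si9 to C6. Does the path pass through an intermediate between its two ends? The path has a single stage.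

Which lengths do the three bonds take at the saddle point? The optimised structure, with a single imaginary frequency of 318i cm-1, has 2.15 Å for C6-Si9 and 1.75 Å for C6-H9 and 1.58 Å for Si9-H9 at the transition state. The two ends of the path supply the comparison: Si9-H9 at 1.49 Å at the reactant end of the path, C6-Si9 at 1.91 Å at the product end of the path and C6-H9 at 1.10 Å. By bond order is meant the Wiberg bond order in the IAO basis, by charge the IAO charge, at B3LYP-D3(BJ)/def2-SVP. How far has each bond come on that measure? C6-Si9 has made 54% of its change in bond order at the transition state, C6-H9 has made 35% of its change in bond order and Si9-H9 has made 37% of its change in bond order. Which of the two new bonds has come further, and where does the breaking bond stand beside them? At the transition state, C6-H9 is less advanced than C6-Si9, and C6-Si9 is further along than Si9-H9 at the transition state. Where between reactant and product does the saddle point lie? This is a central transition state.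

Which partner gives up electrons on the way there? Partner B has given up 0.10 e of charge at the transition state, and partner A has taken up 0.10 e of charge at the transition state. The silicon end shows Si9 with a charge of 0.95 e at the reactant end of the path and Si9 with a charge of 1.03 e at the transition state. The carbon end shows C6 with a charge of 0.01 e at the reactant end of the path and C6 with a charge of -0.03 e at the transition state.

How high is the step? Unless something else is named, barriers are counted from the complex of the two partners and given in electronic energy, in the gas phase, at ωB97M-V/def2-TZVP//B3LYP-D3(BJ)/def2-SVP. The calculation gives a barrier of 14.5 kcal/mol above the complex of the two partners, in electronic energy at ωB97M-V/def2-TZVP//B3LYP-D3(BJ)/def2-SVP in the gas phase. What does it cost to bend each partner into shape? In the computed structures, the electronic distortion energy of partner A at B3LYP-D3(BJ)/def2-SVP in the gas phase, 4.6 kcal/mol, is smaller than that of partner B, 9.8 kcal/mol. Between the bent partners the calculation finds an electronic interaction energy of -9.0 kcal/mol between the two distorted partners at the transition state at B3LYP-D3(BJ)/def2-SVP in the gas phase. Where does the step end? The computed path closes with a reaction energy of -57.4 kcal/mol between the minima at the two ends of the path, in electronic energy at ωB97M-V/def2-TZVP//B3LYP-D3(BJ)/def2-SVP in the gas phase.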